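How high is the barrier of the step `C[C@@:3]1(Oc2ccccc2)[CH:6]=[CH:2][C:5]1=O>>C/[C:3](Oc1ccccc1)=[CH:6]/[CH:2]=[C:5]=O`, and which number does "the barrier" stand for?

C5-C3 breaks, and no bond forms between atoms that stood apart. The drawn bonds around it shift: C5-C2 rises to a double bond, C6-C3 rises to a double bond, and C2-C6 drops to a single bond. The four-membered ring of the reactant is gone in the product, while the phenyl ring stays. C3 keeps its methyl group and its phenoxy group, and C5 keeps its oxygen. As drawn, from left to right, this step is an electrocyclic ring opening of a cyclobutenone to a vinylketene.

Three things are open. How high does the saddle point stand? How far does that height move from one kind of energy to the next? From which minimum is it counted?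

What follows is electronic energy at ωB97M-V/def2-TZVP on geometries from B3LYP-D3(BJ)/def2-SVP in the gas phase, with each barrier counted from the reactant at its lowest located minimum, wherever nothing else is named. On that footing the step has a 37.2 kcal/mol barrier in electronic energy above the reactant at its lowest located minimum at ωB97M-V/def2-TZVP//B3LYP-D3(BJ)/def2-SVP in the gas phase. Bare electronic energy is the start of the ladder, and each further term is now taken in turn.

Zero-point energy comes next, and the calculation arrives at a 34.8 kcal/mol barrier in electronic energy with zero-point energy above the reactant at its lowest located minimum at ωB97M-V/def2-TZVP//B3LYP-D3(BJ)/def2-SVP in the gas phase. The barrier, counted from the reactant at its lowest located minimum, falls by 2.4 kcal/mol when electronic energy with zero-point energy takes the place of electronic energy at B3LYP-D3(BJ)/def2-SVP in the gas phase. The enthalpy of activation is the enthalpy of the saddle point minus the enthalpy of the reactant. For this step the saddle point stands at a 35.1 kcal/mol barrier in enthalpy above the reactant at its lowest located minimum at ωB97M-V/def2-TZVP//B3LYP-D3(BJ)/def2-SVP in the gas phase. Free energy is the next kind, and the step then shows a 33.9 kcal/mol barrier in free energy (harmonic, 1 atm) above the reactant at its lowest located minimum at ωB97M-V/def2-TZVP//B3LYP-D3(BJ)/def2-SVP in the gas phase. The barrier, counted from the reactant at its lowest located minimum, falls by 3.3 kcal/mol when free energy (harmonic, 1 atm) takes the place of electronic energy at B3LYP-D3(BJ)/def2-SVP in the gas phase. Treating the low modes apart brings a 34.4 kcal/mol barrier in free energy (low modes after Grimme, 1 atm) above the reactant at its lowest located minimum at ωB97M-V/def2-TZVP//B3LYP-D3(BJ)/def2-SVP in the gas phase. The standard state is the last thing to vary, and its change brings a 33.9 kcal/mol barrier in free energy (harmonic, 1 M) above the reactant at its lowest located minimum at ωB97M-V/def2-TZVP//B3LYP-D3(BJ)/def2-SVP in the gas phase. With the low modes treated apart as well, the computed value is a 34.4 kcal/mol barrier in free energy (low modes after Grimme, 1 M) above the reactant at its lowest located minimum at ωB97M-V/def2-TZVP//B3LYP-D3(BJ)/def2-SVP in the gas phase.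

From where is all this counted? One molecule stands at the start of this step, so no complex of two partners comes into the count. All the barriers so far start from the reactant at its lowest located minimum. The minimum at the reactant end of the path is a starting point of its own. Counted from it, the step has a 37.1 kcal/mol barrier in electronic energy above the minimum at the reactant end of the path at ωB97M-V/def2-TZVP//B3LYP-D3(BJ)/def2-SVP in the gas phase.

Where does the step lead? At its far end stands an open chain in which C3 and C5 are no longer bonded. The step shows a reaction energy that comes to -11.6 kcal/mol in electronic energy between the minima at the two ends of the path at B3LYP-D3(BJ)/def2-SVP in the gas phase. The path has a reaction energy that comes to -7.3 kcal/mol in electronic energy between the minima at the two ends of the path at ωB97M-V/def2-TZVP//B3LYP-D3(BJ)/def2-SVP in the gas phase.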